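Look at the reactant `C=[CH:5][O:9][CH2:7][O:1]C` before anything else. C5 is a vinyl carbon: it carries a double bond to a terminal methylene group and a single bond to O9. O9 is bonded on its other side to C7, a methylene carbon, and C7 is bonded to O1, which bears a methyl group. So C7 sits between two oxygens, and the chain from C5 to O1 runs through O9 and C7.

Now look at the products, `[O:9]=[CH2:7]` and `C=[CH:5][O:1]C`. What has to change? C5-O1 forms. C5-O9 breaks, and C7-O1 breaks. C7-O9 rises to a double bond, which gives the carbonyl group of the small product. The methoxy oxygen has taken the place of O9 on the vinyl carbon. You can count the reacting atoms yourself: C5, O9, C7 and O1 close a ring of four atoms at the saddle point.

That leaves you with questions. How long are the three forming and breaking bonds at the saddle point? How far has each come? And how high is the barrier for a ring of this size?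

Take the geometry to begin with. The calculation gives 1.69 Å for C5-O1 and 1.85 Å for C5-O9 and 1.55 Å for C7-O1 at the transition state. Which of the two contacts at the vinyl carbon is the tighter one? Here C5-O1 at the transition state, 1.69 Å, is shorter than C5-O9, 1.85 Å.

Lengths alone do not tell you how far a bond has changed, and for that you need a convention: by bond order is meant the Wiberg bond order in the IAO basis, by charge the IAO charge, at B3LYP-D3(BJ)/def2-SVP on the data set's geometries. What about the exchange at the vinyl carbon? The calculation finds that C5-O9 and C5-O1 are about equally far along at the transition state. In shares, C5-O1 has made 54% of its change in bond order at the transition state, and C5-O9 has made 56% of its change in bond order. And the bond between the methylene carbon and the methoxy oxygen? For it the calculation gives that C7-O1 has made 26% of its change in bond order. The future carbonyl bond shows a C7-O9 bond order of 1.20. Where does that place the saddle point between the two sides? By the calculation, the transition state is central.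

Now the energies, and you need to know how they are quoted: the level is B3LYP-D3/TZVP in the gas phase and the energies are given in electronic energy, unless something else is named; a barrier is counted from the reactant as the data set optimised it on its own. The energies are the RGD1 data set's own, at B3LYP-D3/TZVP; the set assigned the saddle point to this reaction with a trained classifier and reports no path followed from it at a DFT level; bond orders and charges are ours, at B3LYP-D3(BJ)/def2-SVP on the data set's geometries. How high is the climb? The calculation gives a 69.4 kcal/mol barrier in electronic energy at B3LYP-D3/TZVP in the gas phase (above the reactant as the data set optimised it on its own). How do the two sides compare? The calculation gives a reaction energy of 13.1 kcal/mol in electronic energy at B3LYP-D3/TZVP in the gas phase (between the molecules of the two sides, each as the data set optimised it on its own). And the way back, with formaldehyde and the vinyl ether as the two molecules you begin with? For that the calculation gives a 56.3 kcal/mol reverse barrier in electronic energy at B3LYP-D3/TZVP in the gas phase (above the separate products, each as the data set optimised it on its own).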